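`C/[N+:8]([CH2-:2])=[CH:3]/[C:9](C)=O.CO/[CH:4]=[CH:6]/C`

C3-C6 and C2-C4 are the two bonds to be made, and the drawing holds them: `C/[N+:8]([CH2-:2])=[CH:3]/[C:9](C)=O.CO/[CH:4]=[CH:6]/C>>CO[C@@H:4]1[CH2:2][N:8](C)[C@H:3]([C:9](C)=O)[C@H:6]1C`. The step drawn here, read from left to right, is a 1,3-dipolar cycloaddition of an azomethine ylide to an alkene.

What are the two molecules? One is an open chain with a positively charged nitrogen, N8, which carries a methyl group and a double bond to C3. C2 is a methylene end bonded to N8, and it carries the formal negative charge. C3 bears one hydrogen and an acetyl group, joined through its carbonyl carbon C9. The other molecule is an alkene with a trans double bond between C4 and C6. C4 bears a methoxy group and one hydrogen; C6 bears a methyl group and one hydrogen.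

Which atoms meet? The methylene end C2 meets the methoxy-bearing C4, and C3 meets the methyl-bearing C6. C6-C4 drops to a single bond, and so does N8-C3. No bond is drawn as breaking.

What is new in the product? It has a five-membered ring of N8, C2, C4, C6 and C3, a neutral nitrogen, and defined configurations at C3, C4 and C6.

What shape does the transition state take? It is endo, with methyl as the reference group on the alkene, and the acetyl carbonyl group is s-cis to the reacting N8-C3 double bond.

B3LYP-D3(BJ)/def2-SVP, gas phase, for energies, geometries and harmonic frequencies alike; in this class two molecules meet at the saddle point, and both barriers count from the separated molecules. Zero-point energy is what a molecule's vibrations keep at absolute zero; a barrier takes in its change from starting point to saddle point. For this step the calculation gives 6.4 kcal/mol in electronic energy and 7.7 kcal/mol with zero-point energy: its correction is +1.3 kcal/mol. Four in five corrections among 170 counted steps of this class fall between +1.1 kcal/mol and +1.9 kcal/mol; the median is +1.5 kcal/mol; the step told here lies inside that range. Add 1.5 kcal/mol to a further step's electronic barrier to estimate its barrier with zero-point energy; of the class's counted steps at least four in five lay within the margin, 0.4 kcal/mol. Here: 7.9 kcal/mol by the sum, 7.7 kcal/mol by the calculation: 0.2 kcal/mol apart, inside the margin.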